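`C[C:6]1(C)[CH:8]=[C:5](c2ccncc2)[CH:2]=[CH:1][S:7]1`

A: Start with the drawing. C6 is the saturated ring carbon, it carries two methyl groups, and it is bonded to S7. C5 carries a pyridyl group, and C8 stands between C5 and C6. The step as drawn: `C[C:6]1(C)[CH:8]=[C:5](c2ccncc2)[CH:2]=[CH:1][S:7]1>>C[C:6](C)=[CH:8]/[C:5](c1ccncc1)=[CH:2]\[CH:1]=[S:7]`.

B: Which bonds change, going by the two structures?

A: S7-C6 breaks. S7-C1 rises to a double bond, and so do C6-C8 and C5-C2. C8-C5 and C2-C1 each drop to a single bond.

A: As drawn, from left to right, this step is a six-electron ring opening of a 2H-thiopyran, in which the bond from sulfur to the saturated ring carbon breaks, to an open-chain thiocarbonyl compound with a cis middle double bond.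

B: What could one say from the structures alone, with no energy in hand?

A: The forecaster reasoned that the path would run in one stage through one transition state. It reasoned that the S7-C6 stretch and the shifts of the double bonds would belong to one motion.

B: Would anything in the drawing help the opening along?

A: The forecaster reasoned that the two methyl groups on C6 would lower the barrier.

B: And what would stand against them?

A: The forecaster argued that the new carbon-sulfur double bond would be a weak one. It concluded that the opening should cost energy and that the transition state should therefore come late. It judged that the weak double bond would also weigh against the methyl groups in its figure for the barrier.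

B: Then let us walk the path. On what footing do we count?

A: Here the level is B3LYP-D3(BJ)/def2-SVP in the gas phase, energies are told in electronic energy and a barrier is measured from the minimum at the reactant end of the path, save where something else is named. By bond order is meant the Wiberg bond order in the IAO basis, by charge the IAO charge.

B: Where does S7-C6 stand at the foot of the climb?

A: Once 1% of the stretch of the path in which the bonds change lies behind, the electronic energy at B3LYP-D3(BJ)/def2-SVP in the gas phase has come to 5.0 kcal/mol above the minimum at the reactant end of the path; S7-C6 measures 2.00 Å (bond order 0.89).

B: And S7-C6 further up?

A: Once 49% of that stretch lies behind, the energy has come to 21.6 kcal/mol; S7-C6 measures 2.47 Å (bond order 0.49). At 49% of that stretch the path is not yet at its end: the energy there lies 2.7 kcal/mol above the minimum at the product end of the path. The calculation puts the step at a reaction energy of 18.9 kcal/mol at B3LYP-D3(BJ)/def2-SVP in the gas phase, in electronic energy, between the minima at the two ends of the path.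

B: Where does the transition state lie?

A: The transition state comes at 68% of the stretch of the path in which the bonds change. The blind forecast that the transition state would be late holds: judged by how far the bond change has come at the transition state, 74% (under 40% early, over 60% late), the transition state is late; the per cent of the stretch says where it lies on the way, which is another measure.

B: And the shape of the path as a whole?

A: The blind forecast that the path would run in one stage holds: the path runs in one stage.

B: How high is the barrier, then?

A: The calculation gives a barrier of 31.4 kcal/mol at ωB97M-V/def2-TZVP//B3LYP-D3(BJ)/def2-SVP in the gas phase, in electronic energy, above the minimum at the reactant end of the path. Beside it stands a barrier of 23.1 kcal/mol at B3LYP-D3(BJ)/def2-SVP in the gas phase, in electronic energy, above the minimum at the reactant end of the path. The blind forecast of 33.0 kcal/mol for the barrier in electronic energy above the minimum at the reactant end of the path at B3LYP-D3(BJ)/def2-SVP in the gas phase turned out 9.9 kcal/mol too high.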